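Notes to self, structures first: `Br[C:9]([CH:3]=[CH2:5])=[CH2:6].Fc1cc(F)cc(C[CH:2]=[O:8])c1>>Fc1cc(F)cc(C[C@H:2]2[CH2:6][C:9](Br)=[CH:3][CH2:5][O:8]2)c1`. Bromine sits on C9, an inner carbon of the diene chain, between C6 and C3. C6 and C5 are the methylene ends. The aldehyde carbon C2 carries O8, one hydrogen and a methylene group that links it to a benzene ring with two fluorines.

As drawn, from left to right, this step is a hetero-Diels-Alder reaction of a diene with a heterodienophile.

Two bonds form, C6-C2 and C5-O8, and that closes a six-membered ring of C2, C6, C9, C3, C5 and O8. C6-C9 drops to a single bond, C3-C5 drops to a single bond, C2-O8 drops to a single bond, and C9-C3 rises to a double bond.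

The forecaster reasoned that an aldehyde with no activating group should be a poor partner for a plain diene. It thought the bromine would raise the diene's nucleophilicity only slightly. It assumed the methylene spacer would leave the aryl group with little electronic effect on the carbonyl. The forecaster expected the thermal reaction to be sluggish. The forecaster reasoned that two pi bonds would be traded for two sigma bonds here. It judged that this trade would pay less than the all-carbon case, because a carbon-oxygen sigma bond formed from a carbonyl pi bond should gain less.

For the energies, unless something else is named, barriers are counted from the separated molecules and given in electronic energy, in the gas phase, at ωB97M-V/def2-TZVP//B3LYP-D3(BJ)/def2-SVP. The path in the calculation is the exo one, and the reacting atoms form a ring of six atoms at the transition state. The saddle point carries a barrier of 23.0 kcal/mol in electronic energy above the separated molecules at ωB97M-V/def2-TZVP//B3LYP-D3(BJ)/def2-SVP in the gas phase. The blind forecast of 25.0 kcal/mol for the barrier in electronic energy above the separated molecules at ωB97M-V/def2-TZVP//B3LYP-D3(BJ)/def2-SVP in the gas phase proved 2.0 kcal/mol too high, which counts as a hit.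

Now through the kinds of energy. Next in line comes a barrier of 25.2 kcal/mol in electronic energy with zero-point energy above the separated molecules at ωB97M-V/def2-TZVP//B3LYP-D3(BJ)/def2-SVP in the gas phase. Enthalpy follows, with a barrier of 24.3 kcal/mol in enthalpy above the separated molecules at ωB97M-V/def2-TZVP//B3LYP-D3(BJ)/def2-SVP in the gas phase. The free energy brings a barrier of 39.0 kcal/mol in free energy (harmonic, 1 atm) above the separated molecules at ωB97M-V/def2-TZVP//B3LYP-D3(BJ)/def2-SVP in the gas phase. The treatment of low modes after Grimme gives each vibration an entropy between that of a harmonic oscillator and that of a free rotor, the softer the vibration the closer to the rotor, while zero-point energy and enthalpy stay harmonic. That treatment gives a barrier of 40.0 kcal/mol in free energy (low modes after Grimme, 1 atm) above the separated molecules at ωB97M-V/def2-TZVP//B3LYP-D3(BJ)/def2-SVP in the gas phase. At the other standard state it gives a barrier of 38.1 kcal/mol in free energy (low modes after Grimme, 1 M) above the separated molecules at ωB97M-V/def2-TZVP//B3LYP-D3(BJ)/def2-SVP in the gas phase. The harmonic counterpart there is a barrier of 37.1 kcal/mol in free energy (harmonic, 1 M) above the separated molecules at ωB97M-V/def2-TZVP//B3LYP-D3(BJ)/def2-SVP in the gas phase.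

All of that counts from the separated molecules. The other starting point is the complex of the two partners, which gives a barrier of 27.1 kcal/mol in electronic energy above the complex of the two partners at ωB97M-V/def2-TZVP//B3LYP-D3(BJ)/def2-SVP in the gas phase. The same complex also gives a barrier of 30.1 kcal/mol in free energy (low modes after Grimme, 1 M) above the complex of the two partners at ωB97M-V/def2-TZVP//B3LYP-D3(BJ)/def2-SVP in the gas phase.

Last, where the step leads. The path ends with a reaction energy of -26.4 kcal/mol in electronic energy between the minima at the two ends of the path at ωB97M-V/def2-TZVP//B3LYP-D3(BJ)/def2-SVP in the gas phase. The minima also give a reaction energy of -23.7 kcal/mol in electronic energy between the minima at the two ends of the path at B3LYP-D3(BJ)/def2-SVP in the gas phase. The separate molecules show a reaction energy of -30.5 kcal/mol in electronic energy between the separate, relaxed molecules of the two sides at ωB97M-V/def2-TZVP//B3LYP-D3(BJ)/def2-SVP in the gas phase. The blind forecast of -18.0 kcal/mol for the reaction energy in electronic energy between the separate, relaxed molecules of the two sides at ωB97M-V/def2-TZVP//B3LYP-D3(BJ)/def2-SVP in the gas phase proved 12.5 kcal/mol too high.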